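Let us put the step on the board, `O=[c:6]1[o:5][n:8][c:2](-[c:3]2ccc(Br)o2)[o:7]1>>O=[C:6]=[O:5].Brc1cc[c:3]([N:8]=[C:2]=[O:7])o1`, and begin with the bonds that have to change. C3-N8 forms, and C3-C2, N8-O5 and C6-O7 break. On the left we read a five-membered ring of C6, O5, N8, C2 and O7, with a third oxygen double-bonded to C6 and the bromofuran ring joined through C3 to C2. On the right, N8 stands between C3 and C2. O5-C6 rises to a double bond, and C2-O7 rises to a double bond. The bromofuran carbon C3 changes its partner, and the five-membered ring comes apart into two molecules. The step drawn here, read from left to right, is a loss of carbon dioxide from a dioxazolone to an isocyanate (the Lossen type).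

We have one saddle point for this step, optimised together with the minima on both sides at B3LYP-D3(BJ)/def2-SVP. Every other level on our board is a single point on those geometries. Three questions stand open. How high is the saddle point above the reactant? How far does that height differ from level to level? And what does each level give for the reaction energy?

Energies are given in electronic energy at B3LYP-D3(BJ)/def2-SVP in the gas phase and a barrier is counted from the reactant at its lowest located minimum, unless something else is named. The calculation finds a barrier that comes to 39.9 kcal/mol above the reactant at its lowest located minimum, in electronic energy at B3LYP-D3(BJ)/def2-SVP in the gas phase. The whole step comes with a -43.5 kcal/mol reaction energy between the separate, relaxed molecules of the two sides, in electronic energy at B3LYP-D3(BJ)/def2-SVP in the gas phase.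

We take the basis set next: what stands on the board for B3LYP-D3(BJ)/def2-TZVP? The saddle point carries a barrier that comes to 36.0 kcal/mol above the reactant at its lowest located minimum, in electronic energy at B3LYP-D3(BJ)/def2-TZVP//B3LYP-D3(BJ)/def2-SVP in the gas phase. For the step as a whole we write down a -46.7 kcal/mol reaction energy between the separate, relaxed molecules of the two sides, in electronic energy at B3LYP-D3(BJ)/def2-TZVP//B3LYP-D3(BJ)/def2-SVP in the gas phase. With B3LYP-D3(BJ)/def2-SVP as the reference, B3LYP-D3(BJ)/def2-TZVP//B3LYP-D3(BJ)/def2-SVP gives a barrier, counted from the reactant at its lowest located minimum, that is 3.9 kcal/mol lower, in electronic energy in the gas phase.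

Now we change the functional and keep that basis set: what stands there for M06-2X/def2-TZVP? Here we write a barrier that comes to 48.1 kcal/mol above the reactant at its lowest located minimum, in electronic energy at M06-2X/def2-TZVP//B3LYP-D3(BJ)/def2-SVP in the gas phase. The whole step comes with a -42.1 kcal/mol reaction energy between the separate, relaxed molecules of the two sides, in electronic energy at M06-2X/def2-TZVP//B3LYP-D3(BJ)/def2-SVP in the gas phase. With B3LYP-D3(BJ)/def2-SVP as the reference, M06-2X/def2-TZVP//B3LYP-D3(BJ)/def2-SVP gives a barrier, counted from the reactant at its lowest located minimum, that is 8.2 kcal/mol higher, in electronic energy in the gas phase.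

A third functional with that basis set remains, ωB97M-V/def2-TZVP. The saddle point carries a barrier that comes to 43.4 kcal/mol above the reactant at its lowest located minimum, in electronic energy at ωB97M-V/def2-TZVP//B3LYP-D3(BJ)/def2-SVP in the gas phase. For the step as a whole we note a -40.6 kcal/mol reaction energy between the separate, relaxed molecules of the two sides, in electronic energy at ωB97M-V/def2-TZVP//B3LYP-D3(BJ)/def2-SVP in the gas phase. With B3LYP-D3(BJ)/def2-SVP as the reference, ωB97M-V/def2-TZVP//B3LYP-D3(BJ)/def2-SVP gives a barrier, counted from the reactant at its lowest located minimum, that is 3.5 kcal/mol higher, in electronic energy in the gas phase.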